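The forecaster thought first of a four-membered ring with a carbonyl and an internal double bond in `O=[C:9]1[CH:6]=[C:8](c2ccccc2)[C@@H:4]1C(F)(F)F>>O=[C:9]=[CH:6]/[C:8](c1ccccc1)=[CH:4]\C(F)(F)F`. The ring atoms run C9, C6, C8, C4 in that order. C9 carries the carbonyl oxygen, the phenyl group stands on C8, and the trifluoromethyl group stands on C4, which also bears one hydrogen. C9-C4 breaks, C9-C6 and C8-C4 rise to double bonds, and C6-C8 drops to a single bond. On the right of the arrow, C9 is the central carbon of a ketene. As drawn, from left to right, this step is an electrocyclic ring opening of a cyclobutenone to a vinylketene.

The forecaster reasoned that the phenyl group on C8 would ease the barrier by conjugation. It mistakenly expected the trifluoromethyl group to rotate outward, away from the ketene (the drawn product has the group cis to the ketene, so it rotates inward), and it judged the outward path the favourable one. The forecaster concluded that both effects should keep the barrier down. It also reasoned that the sigma bond would have to stretch considerably before any pi stabilisation took over, and that this should keep the cost from falling away. The forecaster expected the two substituents to nudge the C9-C4 separation toward the longer end of its range because the termini would have to rotate farther. It reasoned that the bond would stand about midway between its starting and open distances, and that the pi system would be partly delocalized; it concluded that the transition state would be central.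

Now the calculation. The path has a single stage, with a single imaginary frequency of 461i cm-1. For the bond that breaks, the optimised structures have C9-C4 at 1.58 Å at the reactant end of the path and C9-C4 at 2.21 Å at the transition state. The forecast of 2.15 Å for C9-C4 came out 0.06 Å too short, which counts as a hit.

How high is the climb, and how far do continuum surroundings move it? What follows is electronic energy with zero-point energy at ωB97M-V/def2-TZVP on geometries from B3LYP-D3(BJ)/def2-SVP in the gas phase wherever nothing else is named, with each barrier counted from the minimum at the reactant end of the path. Going from the gas phase to the SMD (solvation model based on density) continuum model of acetonitrile at B3LYP-D3(BJ)/def2-SVP, in electronic energy, raises the barrier, counted from the reactant at its lowest located minimum, by 1.6 kcal/mol. Next to it, going from the gas phase to the SMD (solvation model based on density) continuum model of toluene at B3LYP-D3(BJ)/def2-SVP, in electronic energy, moves the barrier, counted from the reactant at its lowest located minimum, by 0.9 kcal/mol, which counts as about the same. For the climb itself, on the geometries optimised at B3LYP-D3(BJ)/def2-SVP, the saddle point's and those of the minima on both sides, the barrier in electronic energy with zero-point energy above the minimum at the reactant end of the path in the gas phase comes to 23.6 kcal/mol at B3LYP-D3(BJ)/def2-SVP, 27.0 kcal/mol at M06-2X/6-31G(d), 25.0 kcal/mol at M06-2X/def2-TZVP, 24.7 kcal/mol at PBE0-D3(BJ)/def2-TZVP and 25.4 kcal/mol at ωB97M-V/def2-TZVP. The blind forecast of 29.0 kcal/mol for the barrier in electronic energy with zero-point energy above the minimum at the reactant end of the path at ωB97M-V/def2-TZVP//B3LYP-D3(BJ)/def2-SVP in the gas phase came out 3.6 kcal/mol too high. The step as a whole carries a 1.9 kcal/mol reaction energy in electronic energy with zero-point energy between the minima at the two ends of the path at ωB97M-V/def2-TZVP//B3LYP-D3(BJ)/def2-SVP in the gas phase.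

What remains is the look of the saddle point, and how far each of the four bonds has come there. By bond order is meant the Wiberg bond order in the IAO basis, by charge the IAO charge, at B3LYP-D3(BJ)/def2-SVP. At the carbon that keeps the oxygen, the calculation has C9 with a charge of 0.37 e at the reactant end of the path and C9 with a charge of 0.43 e at the transition state. Its partner in the breaking bond has C4 with a charge of -0.22 e at the reactant end of the path and C4 with a charge of -0.32 e at the transition state. The bond that breaks stands as C9-C4 with a bond order of 0.34. Around it stand C9-C6 with a bond order of 1.35, C8-C4 with a bond order of 1.28 and C6-C8 with a bond order of 1.36. C9-C4 has covered 65% of the way to its product bond order. The blind forecast that the transition state would be central does not hold: the transition state is late.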